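`C=C[N:7]=[N+:3]=[N-:1].C[C:6](C1CC1)=[CH2:5]>>C=C[N:7]1[N:3]=[N:1][C@@:6](C)(C2CC2)[CH2:5]1`

`C=C[N:7]=[N+:3]=[N-:1].CO[C:6](C)=[CH2:5]>>C=C[N:7]1[N:3]=[N:1][C@@:6](C)(OC)[CH2:5]1`

The two reactions drawn here belong to one class: read from left to right, each is a 1,3-dipolar cycloaddition of an azide to an alkene.

Both reactions start from one azide, vinyl azide, in which a vinyl group is bonded to N7 and the chain N7, N3, N1 ends in the terminal nitrogen N1. Each alkene partner has a methylene end, C5, double-bonded to C6, and C6 carries a methyl group in both partners. Two bonds form in each reaction: N7-C5 and N1-C6. They join the two ends of the azide chain to the two alkene carbons, with N7 bonding to the methylene end and N1 to the substituted carbon. N7-N3 drops to a single bond, and C5-C6 drops to a single bond. No bond breaks in the drawing. The one group that is changed is the second substituent on C6: a cyclopropyl ring, attached through one of its carbons, in the cyclopropyl member, and a methoxy group, attached through its oxygen, in the methoxy member. It stands directly on C6, an atom that gains a bond, and is drawn unchanged on both sides. Each product is a five-membered ring of N7, N3, N1, C6 and C5, with a double bond between N3 and N1. The vinyl group stays on N7, and C6 now bears N1, C5, the methyl group and the changed group.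

The barriers are given in electronic energy, in the gas phase; no structure is optimised anew for either level: the geometries are those of B3LYP-D3(BJ)/def2-SVP; the zero of both barriers is the separated molecules; a gap is called only where it is larger than 1.0 kcal/mol.

The cyclopropyl member comes to a barrier of 24.2 kcal/mol at M06-2X/def2-TZVP, the methoxy member to one of 30.0 kcal/mol; the cyclopropyl member's is the lower by 5.8 kcal/mol.

At ωB97M-V/def2-TZVP the barrier is 21.7 kcal/mol for the cyclopropyl member and 27.7 kcal/mol for the methoxy member: the two lie 6.0 kcal/mol apart, and the cyclopropyl member has the lower barrier.

With the change of level the cyclopropyl member's barrier moves by -2.5 kcal/mol and the methoxy member's by -2.3 kcal/mol; the gap between the two, counted as the methoxy member's barrier less the cyclopropyl member's, changes from +5.8 kcal/mol to +6.0 kcal/mol, by 0.2 kcal/mol.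

Among 648 counted pairs that 640 reactions of the class form, the sizes of the moves have these medians: 2.3 kcal/mol for a barrier, 0.2 kcal/mol for a gap; for eight of ten gaps the move is 0.4 kcal/mol or less; of the 374 pairs whose gap is called at M06-2X/def2-TZVP, the order at ωB97M-V/def2-TZVP is the same in 353, the reverse in none and too close to call in 21; the count takes in this pair too.

For a further pair of this class, what the gap is at M06-2X/def2-TZVP serves as the estimate at ωB97M-V/def2-TZVP, and eight of ten stay within 0.4 kcal/mol of that; a single barrier is another matter: its median move, 2.3 kcal/mol, is at least twice the gap's, 0.2 kcal/mol; these numbers are on the change of level alone, not on how true either level is.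

This pair's gap moves by 0.2 kcal/mol, within the allowance of 0.4 kcal/mol; the pair's order holds: the cyclopropyl member has the lower barrier at M06-2X/def2-TZVP and at ωB97M-V/def2-TZVP.

How often such an estimate holds was counted on some computed cases of the class; for further cases it may hold less often.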